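Study notes on one step, drawn as `C[S@@:8](=[O:4])[S:2][CH:1](C1CC1)C1CC1>>C[S:8][OH:4].C1CC1[C:1](C1CC1)=[S:2]`.

On seeing these structures the forecaster thought that O4 would act as an internal base and take H1 from C1. It reasoned that S2-S8 would cleave with its electrons staying on S8 and that C1-S2 would rise to a double bond.

As drawn, from left to right, this step is a syn elimination of a thiosulfinate over five centres, giving a thiocarbonyl compound and a sulfenic acid.

Reading the drawing: C1 carries H1 and two cyclopropyl groups and is bonded to S2. S2 is bonded to S8, which carries a methyl group and O4. H1-O4 forms, while H1-C1 and S2-S8 break; C1-S2 rises to a double bond and S8-O4 drops to a single bond.

Now the height of the climb, as the forecaster saw it. The forecaster reasoned that the sulfur-sulfur bond would be weak and long and would stretch easily. It thought the two cyclopropyl groups would conjugate with the developing carbon-sulfur pi bond. It also expected that new pi bond to be weak and the step to be mildly uphill. The forecaster weighed these points and settled on one figure for the barrier.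

Then the geometry. It expected H1-C1 to be stretched but unbroken at the saddle point and H1-O4 to be formed but still long. It guessed a length for each of those two bonds. The forecaster concluded that the transition state would be central since the step should be mildly uphill.

Now the calculation. The level is ωB97M-V/def2-TZVP//B3LYP-D3(BJ)/def2-SVP in the gas phase, the energies are given in electronic energy and a barrier is counted from the minimum at the reactant end of the path, unless something else is named.

For this step the calculation gives a barrier of 25.6 kcal/mol in electronic energy above the minimum at the reactant end of the path at ωB97M-V/def2-TZVP//B3LYP-D3(BJ)/def2-SVP in the gas phase. The blind forecast of 26.0 kcal/mol for the barrier in electronic energy above the minimum at the reactant end of the path at ωB97M-V/def2-TZVP//B3LYP-D3(BJ)/def2-SVP in the gas phase proved 0.4 kcal/mol too high, which counts as a hit.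

Between the two ends stands a 3.5 kcal/mol reaction energy in electronic energy between the minima at the two ends of the path at ωB97M-V/def2-TZVP//B3LYP-D3(BJ)/def2-SVP in the gas phase.

On to the saddle point itself, which has a single imaginary frequency of 1082i cm-1. Of the stretching of the three forming and breaking bonds in the imaginary mode, H1-O4 makes up 50%, and of the stretching of the three forming and breaking bonds in the imaginary mode, H1-C1 makes up 50%. For the sulfur-sulfur bond, of the stretching of the three forming and breaking bonds in the imaginary mode, S2-S8 makes up 0%. The reacting atoms H1, C1, S2, S8 and O4 form a ring of five atoms at the transition state, with an angle H1-C1-S2-S8 of -1° at the transition state.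

Distances next, carbon side of the hydrogen to begin with. The optimised structures have H1-C1 at 1.11 Å at the reactant end of the path and H1-C1 at 1.32 Å at the transition state. The forecast of 1.40 Å for H1-C1 proved 0.08 Å too long, which counts as a hit.

On the oxygen side the path gives H1-O4 at 0.97 Å at the product end of the path and H1-O4 at 1.27 Å at the transition state. The forecast of 1.22 Å for H1-O4 proved 0.05 Å too short, which counts as a hit.

The sulfur-sulfur distance runs from S2-S8 at 2.22 Å at the reactant end of the path to S2-S8 at 2.61 Å at the transition state.

By bond order is meant the Wiberg bond order in the IAO basis, by charge the IAO charge, at B3LYP-D3(BJ)/def2-SVP.

Charges on the sulfinyl sulfur and its oxygen come now. The sulfur end has S8 with a charge of 0.97 e at the reactant end of the path and S8 with a charge of 0.70 e at the transition state. The oxygen end has O4 with a charge of -0.80 e at the reactant end of the path and O4 with a charge of -0.65 e at the transition state. The migrating atom has H1 with a charge of 0.15 e at the reactant end of the path and H1 with a charge of 0.23 e at the transition state.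

The bonds at the saddle point: the computed structure has H1-C1 with a bond order of 0.46, H1-O4 with a bond order of 0.41 and S2-S8 with a bond order of 0.39. Beside them stand C1-S2 with a bond order of 1.29 and S8-O4 with a bond order of 1.12. The bond order of H1-C1 at the transition state, 0.46, is larger than that of S2-S8, 0.39.

Then the course of the path. The path has a single stage. Along the path H1-C1 and H1-O4 change together, and along the path H1-C1 and S2-S8 change together.

How far has each bond come? H1-C1 stands at 49% of its change in bond order at the transition state, H1-O4 stands at 47% of its change in bond order, and S2-S8 stands at 47% of its change in bond order. The three forming and breaking bonds have made 48% of their change in bond order on average. H1-O4, H1-C1 and S2-S8 are about equally far along at the transition state.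

As to where the transition state sits on the path, the blind forecast that the transition state would be central holds: the transition state is central.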